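In `C[C:8]1(C)[CH:9]=[CH:4][C:7](c2ccc(F)cc2)=[CH:5][S:6]1>>C[C:8](C)=[CH:9]/[CH:4]=[C:7](/c1ccc(F)cc1)[CH:5]=[S:6]`, two methyl groups sit on C8, the ring carbon bonded to S6, and a para-fluorophenyl group sits on C7, the neighbour of C5. As drawn, from left to right, this step is a six-electron ring opening of a 2H-thiopyran, in which the bond from sulfur to the saturated ring carbon breaks, to an open-chain thiocarbonyl compound with a cis middle double bond. The reactant ring has six members, S6, C8, C9, C4, C7 and C5 in that sequence. Sulfur is the one heteroatom in it and carries two single bonds, one to C8 and one to C5. C8 is quaternary, bearing its two methyl groups besides S6 and C9. The ring holds two carbon-carbon double bonds, one between C9 and C4 and one between C7 and C5, and a single bond, C4-C7, links them. C9, C4 and C5 each bear one hydrogen, and C7 bears the aryl group in place of a hydrogen. S6-C8 breaks, and the ring opens at that point. S6-C5 rises to a double bond, which leaves S6 as a chain end bonded to C5 alone. C8-C9 rises to a double bond, and C8 becomes the opposite chain end, an alkene carbon with two methyl groups. C4-C7 rises to a double bond, which places the aryl-bearing C7 in a new alkene unit. C9-C4 drops to a single bond, and C7-C5 drops to a single bond. On geometries from B3LYP-D3(BJ)/def2-SVP throughout: electronic energies in the gas phase, with barriers from the reactant at its lowest located minimum. 30.8 kcal/mol at M06-2X/def2-TZVP, 32.1 kcal/mol at ωB97M-V/def2-TZVP: this step's barrier moves by +1.3 kcal/mol between the two. Eight of ten of the 290 steps of its class computed alike show a move between +0.8 kcal/mol and +1.4 kcal/mol, with a median of +1.2 kcal/mol: this step lies inside that span. Take the barrier at M06-2X/def2-TZVP of a next step computed alike and add the median of its class; the barrier at ωB97M-V/def2-TZVP should lie within 0.4 kcal/mol of that: among the steps counted the allowance covered eight of ten or more. Before anything is added, this step's two barriers stand 1.3 kcal/mol apart; with the median added the sum reads 32.0 kcal/mol and misses by 0.1 kcal/mol: within the allowance. The 290 steps counted include this step.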